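The groups on and next to the reacting atoms can be read off the drawn reaction, `CN(C)C(=O)[C:4]1=[CH:5][C@H:6]2[CH2:7][CH2:2][C@@H:1]1[C:10](C#N)=[C:3]2C#N>>CN(C)C(=O)[c:4]1[cH:5][cH:6][c:3](C#N)[c:10](C#N)[cH:1]1.[CH2:7]=[CH2:2]`. As drawn, from left to right, this step is a retro-Diels-Alder loss of an alkene from a bicyclooctadiene to an arene. The reactant carries three substituents, all on doubly bonded carbons. C4 bears the dimethylamide group, attached through its carbonyl carbon, and is doubly bonded to C5, which bears one hydrogen. C10 and C3 each bear a cyano group and are doubly bonded to one another. C1 and C6 are the two bridgehead carbons, each with one hydrogen, and three bridges run between them. C1 is joined to C4, C10 and C2; C6 is joined to C5, C3 and C7. The third bridge is the pair of methylene carbons C2 and C7, which carry no substituent. Each bridgehead therefore has a cyano-bearing neighbour: C10 at C1, C3 at C6. C4, with the dimethylamide group, is also a neighbour of C1, and C5, with its hydrogen, is also a neighbour of C6. Two bonds break, C6-C7 and C1-C2, and each of them links a bridgehead to the methylene bridge. C2-C7, single in the reactant, rises to a double bond, and this pair of carbons leaves as ethene, `C=C`. C6-C5, C6-C3, C4-C1 and C1-C10, each single as drawn in the reactant, gain double-bond character. C5-C4 and C10-C3, double as drawn, end as ring bonds of the arene. What is new in `CN(C)C(=O)[c:4]1[cH:5][cH:6][c:3](C#N)[c:10](C#N)[cH:1]1` is the benzene ring through C1, C10, C3, C6, C5 and C4, with the dimethylamide group on C4, a cyano group on each of C3 and C10, and one hydrogen on each of C1, C5 and C6. Barriers from the reactant at its lowest located minimum, in electronic energy, in the gas phase, on geometries optimised at B3LYP-D3(BJ)/def2-SVP. Between M06-2X/def2-TZVP and ωB97M-V/def2-TZVP this step's barrier moves by +3.2 kcal/mol: from 32.5 kcal/mol to 35.7 kcal/mol. Over 112 steps of the class, computed alike, that change has a median of +3.2 kcal/mol; its middle eight tenths run from +2.9 kcal/mol to +3.5 kcal/mol: this step lies inside that span. In eight of ten or more of these steps the class's median, added to the barrier at M06-2X/def2-TZVP, gave the barrier at ωB97M-V/def2-TZVP to within 0.3 kcal/mol: on a next step of the class computed alike allow for that much. For this step the sum is 35.7 kcal/mol and the barrier at ωB97M-V/def2-TZVP 35.7 kcal/mol: 0.0 kcal/mol apart, within the allowance; taken as it is, the barrier at M06-2X/def2-TZVP misses that at ωB97M-V/def2-TZVP by 3.2 kcal/mol; this step is one of the 112 steps counted.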